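Reading the groups off the drawing, `CS(=O)(=O)[CH-:8][S@@+:9](C)[CH2:6][CH:7]=[CH2:3]>>CS(=O)(=O)[C@@H:8]([CH2:3][CH:7]=[CH2:6])[S:9]C`: C8 bears a methylsulfonyl group and one hydrogen and is bonded to S9, and S9 bears a methyl group and the allyl chain C6, C7, C3. As drawn, from left to right, this step is a [2,3]-sigmatropic rearrangement of an allylic sulfonium or ammonium ylide.

The reactant is neutral overall, with a formal minus on C8 and a formal plus on S9, two neighbouring atoms. S9 is drawn with a defined configuration. In the chain, C6 is a methylene bonded to S9, C7 bears one hydrogen, and C3 is the terminal methylene, joined to C7 by the double bond. The sulfur of the methylsulfonyl group carries no label, and none of its bonds changes. Neither structure holds a ring as drawn.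

The five labelled atoms make an open chain: C8, S9, C6, C7, C3. Its two ends are C8 and C3, and C3-C8 forms between them. C6-S9 breaks. C7-C6 rises to a double bond, and C3-C7 drops to a single bond.

What is new in the product: C8 now bears the allyl chain through C3, the atom that was the alkene end, and it keeps its hydrogen, the methylsulfonyl group and S9, so four different groups stand on C8 and it is drawn with a defined configuration. S9 is now a neutral sulfur with two bonds, one to C8 and one to its methyl group. Both formal charges are gone, and C6 is now the terminal methylene of the double bond.

Gas phase, electronic energies, barriers from the reactant at its lowest located minimum; the geometries come from B3LYP-D3(BJ)/def2-SVP. At M06-2X/def2-TZVP this step's barrier is 11.9 kcal/mol, at ωB97M-V/def2-TZVP 13.1 kcal/mol: a move by +1.2 kcal/mol. The class's own record, 31 steps computed alike: a median move of +1.0 kcal/mol, eight of ten from +0.5 kcal/mol to +1.5 kcal/mol: this step lies inside that span. A next step of this class computed alike: its barrier at M06-2X/def2-TZVP plus the class's median, give or take 0.5 kcal/mol, is what to expect at ωB97M-V/def2-TZVP: it held in eight of ten or more of these steps. On this step itself 11.9 kcal/mol with the median added gives 12.9 kcal/mol, 0.2 kcal/mol from the 13.1 kcal/mol at ωB97M-V/def2-TZVP: within that allowance; taken as it is, the barrier at M06-2X/def2-TZVP misses that at ωB97M-V/def2-TZVP by 1.2 kcal/mol; this step is itself among the 31 steps counted.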